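`Cl/[CH:1]=[CH:4]/[CH:2]=[CH2:5].C[N:7]=[O:9]`

Six atoms, C1, C4, C2, C5, O9 and N7, make up the ring in which every bond of this step changes. The diene `[CH2:5]=[CH:2]/[CH:4]=[CH:1]/Cl` carries chlorine on C1 and ends in the methylene carbon C5; its partner `C[N:7]=[O:9]` offers a nitrogen-oxygen double bond whose nitrogen N7 bears a methyl group. In the labelled reaction `Cl/[CH:1]=[CH:4]/[CH:2]=[CH2:5].C[N:7]=[O:9]>>C[N:7]1[C@H:1](Cl)[CH:4]=[CH:2][CH2:5][O:9]1` two new bonds appear: C1-N7 forms and C5-O9 forms. C1-C4 drops to a single bond, C2-C5 drops to a single bond, N7-O9 drops to a single bond, and C4-C2 rises to a double bond. The product `CN1OCC=C[C@H]1Cl` is a six-membered ring with nitrogen and oxygen side by side. The transition state is the exo one.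

How high is the barrier of this single saddle point, and how does the answer depend on the kind of energy, on the level of theory and on the medium? A convention is needed at the outset: energies are given in electronic energy at ωB97M-V/def2-TZVP//B3LYP-D3(BJ)/def2-SVP in the gas phase, unless something else is named, and a barrier is counted from the separated molecules. On that footing the calculation gives a barrier in electronic energy above the separated molecules at ωB97M-V/def2-TZVP//B3LYP-D3(BJ)/def2-SVP in the gas phase that comes to 22.0 kcal/mol.

The kind of energy is varied next. With the vibrational ground state included, the same saddle point has a barrier in electronic energy with zero-point energy above the separated molecules at ωB97M-V/def2-TZVP//B3LYP-D3(BJ)/def2-SVP in the gas phase that comes to 24.1 kcal/mol. The thermal terms then lead to a barrier in enthalpy above the separated molecules at ωB97M-V/def2-TZVP//B3LYP-D3(BJ)/def2-SVP in the gas phase that comes to 22.9 kcal/mol. The step to free energy yields a barrier in free energy (harmonic, 1 atm) above the separated molecules at ωB97M-V/def2-TZVP//B3LYP-D3(BJ)/def2-SVP in the gas phase that comes to 37.1 kcal/mol. As a shift, going from electronic energy to free energy (harmonic, 1 atm) at B3LYP-D3(BJ)/def2-SVP in the gas phase raises the barrier, counted from the separated molecules, by 15.2 kcal/mol. What does another treatment of the low modes do? The computed result is a barrier in free energy (low modes after Grimme, 1 atm) above the separated molecules at ωB97M-V/def2-TZVP//B3LYP-D3(BJ)/def2-SVP in the gas phase that comes to 37.2 kcal/mol.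

The geometries are now kept and only the level is exchanged. Side by side, keeping the structures of the saddle point and of the minima on both sides as B3LYP-D3(BJ)/def2-SVP gave them, the barrier in electronic energy above the separated molecules in the gas phase is 12.2 kcal/mol at B3LYP-D3(BJ)/def2-SVP, 18.9 kcal/mol at B3LYP/6-31G(d), 14.8 kcal/mol at PBE0-D3(BJ)/def2-TZVP and 22.0 kcal/mol at ωB97M-V/def2-TZVP. Against the level of the geometry itself, in electronic energy in the gas phase, the change from B3LYP-D3(BJ)/def2-SVP to B3LYP/6-31G(d)//B3LYP-D3(BJ)/def2-SVP raises the barrier, counted from the separated molecules, by 6.7 kcal/mol. Likewise, in electronic energy in the gas phase, the change from B3LYP-D3(BJ)/def2-SVP to PBE0-D3(BJ)/def2-TZVP//B3LYP-D3(BJ)/def2-SVP raises the barrier, counted from the separated molecules, by 2.6 kcal/mol.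

The medium is the next variable. For the polar solvent, going from the gas phase to the SMD (solvation model based on density) continuum model of acetonitrile at B3LYP-D3(BJ)/def2-SVP, in electronic energy, moves the barrier, counted from the separated molecules, by 0.8 kcal/mol, which counts as about the same. For the other solvent, going from the gas phase to the SMD (solvation model based on density) continuum model of toluene at B3LYP-D3(BJ)/def2-SVP, in electronic energy, moves the barrier, counted from the separated molecules, by 0.3 kcal/mol, which counts as about the same.

One choice remains, the standard state. The standard state of a free energy for dissolved species refers every solute to a fixed molar concentration and replaces the fixed pressure of the gas convention. With that reference the calculation arrives at a barrier in free energy (harmonic, 1 M) above the separated molecules at ωB97M-V/def2-TZVP//B3LYP-D3(BJ)/def2-SVP in the gas phase that comes to 35.2 kcal/mol.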